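Take the step as drawn: `C/[CH:9]=[CH:4]/[C:2](C)(C)[O:3][C:5](C(F)(F)F)=[NH:7]>>C[C@@H:9]([CH:4]=[C:2](C)C)[NH:7][C:5](C(F)(F)F)=[O:3]`. What sits on the reacting atoms? On the left, C2 carries two methyl groups and is bonded to O3 and C4. C4 is doubly bonded to C9, and C9 carries one methyl group. C5 stands between O3 and N7 and carries the trifluoromethyl group. On the right, N7 is bonded to C9 and C5, and O3 is bonded to C5 alone. Setting the two sides against each other, N7-C9 forms and O3-C2 breaks. C5-O3 rises to a double bond, and so does C2-C4. N7-C5 drops to a single bond, and so does C4-C9. The step drawn here, read from left to right, is a [3,3]-sigmatropic rearrangement of an allylic imidate to an amide (the Overman type). At the saddle point the reacting atoms form a ring of six atoms, in a chair shape. That saddle point and the minima on both sides were optimised at B3LYP-D3(BJ)/def2-SVP, and each other level below is a single point on those structures.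

The drawing leaves questions open. How high is the saddle point? What is the reaction energy? How far do both numbers depend on the level? Before any number is trusted, its terms have to be known: the level is B3LYP-D3(BJ)/def2-SVP in the gas phase, the energies are given in electronic energy and a barrier is counted from the reactant at its lowest located minimum, unless something else is named. For the level of the geometry itself, the calculation arrives at a barrier that comes to 24.9 kcal/mol in electronic energy above the reactant at its lowest located minimum at B3LYP-D3(BJ)/def2-SVP in the gas phase. The two ends of the step are joined by a -20.0 kcal/mol reaction energy in electronic energy between the reactant and the product, each at its lowest located minimum at B3LYP-D3(BJ)/def2-SVP in the gas phase.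

Those are the values for one basis set, so what does another one give with the same functional? The saddle point now stands at a barrier that comes to 24.0 kcal/mol in electronic energy above the reactant at its lowest located minimum at B3LYP-D3(BJ)/6-31G(d)//B3LYP-D3(BJ)/def2-SVP in the gas phase. For the ends of the step there is a -18.9 kcal/mol reaction energy in electronic energy between the reactant and the product, each at its lowest located minimum at B3LYP-D3(BJ)/6-31G(d)//B3LYP-D3(BJ)/def2-SVP in the gas phase. Going from B3LYP-D3(BJ)/def2-SVP to B3LYP-D3(BJ)/6-31G(d)//B3LYP-D3(BJ)/def2-SVP, in electronic energy in the gas phase, moves the barrier, counted from the reactant at its lowest located minimum, by 0.9 kcal/mol: the two values count as about the same.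

A sceptic asks the same of a third basis set. Here the calculation has a barrier that comes to 22.8 kcal/mol in electronic energy above the reactant at its lowest located minimum at B3LYP-D3(BJ)/def2-TZVP//B3LYP-D3(BJ)/def2-SVP in the gas phase. The ends of the step now come with a -19.0 kcal/mol reaction energy in electronic energy between the reactant and the product, each at its lowest located minimum at B3LYP-D3(BJ)/def2-TZVP//B3LYP-D3(BJ)/def2-SVP in the gas phase. Going from B3LYP-D3(BJ)/def2-SVP to B3LYP-D3(BJ)/def2-TZVP//B3LYP-D3(BJ)/def2-SVP, in electronic energy in the gas phase, lowers the barrier, counted from the reactant at its lowest located minimum, by 2.1 kcal/mol.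

One change remains to be tested: what happens when the basis set of the geometry's own level stays and the functional is exchanged? The saddle point then lies at a barrier that comes to 29.0 kcal/mol in electronic energy above the reactant at its lowest located minimum at PBE0-D3(BJ)/def2-SVP//B3LYP-D3(BJ)/def2-SVP in the gas phase. Reactant and product are linked by a -21.2 kcal/mol reaction energy in electronic energy between the reactant and the product, each at its lowest located minimum at PBE0-D3(BJ)/def2-SVP//B3LYP-D3(BJ)/def2-SVP in the gas phase. Going from B3LYP-D3(BJ)/def2-SVP to PBE0-D3(BJ)/def2-SVP//B3LYP-D3(BJ)/def2-SVP, in electronic energy in the gas phase, raises the barrier, counted from the reactant at its lowest located minimum, by 4.1 kcal/mol. Outside that comparison, ωB97M-V/def2-TZVP, which benchmarks usually find more accurate, gives this step a barrier of 30.0 kcal/mol on the same geometries. ωB97M-V/def2-TZVP also gives this step a reaction energy of -17.2 kcal/mol, though there it is not clearly the better level.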